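Student: The nitrile oxide and the chloroalkene can join in two orientations, so how do I tell the two ring closures apart, and what does each one have to get over?

Begin with the bonds. The three-atom partner is `FC(F)(F)[C:2]#[N+:4][O-:5]`, a chain C2, N4, O5 with the trifluoromethyl group on C2 and a formal negative charge on O5. The alkene is `C[C:1](C)=[CH:9]Cl`: C1 carries two methyl groups, C9 carries one hydrogen and the chlorine. In either orientation the ends of the chain, C2 and O5, attach to the two alkene carbons, and a ring of five atoms is drawn in the product. The fork lies in which end meets which carbon.

On the chloro-bearing carbon at carbon path, C2-C9 forms and O5-C1 forms, which gives `C[C:1]1(C)[O:5][N:4]=[C:2](C(F)(F)F)[C@H:9]1Cl`. The oxygen lands on the dimethyl carbon, and the chlorine stands next to the carbon that bears the trifluoromethyl group. On the chloro-bearing carbon at oxygen path, C2-C1 forms and O5-C9 forms, which gives `C[C:1]1(C)[C:2](C(F)(F)F)=[N:4][O:5][C@@H:9]1Cl`. There C9 holds both the chlorine and the ring oxygen. In both drawings the triple bond C2-N4 drops to a double bond, and the alkene double bond drops to a single bond.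

That leaves several questions open. How far have the new bonds come at each saddle point? How is the charge spread over the reacting atoms there? How high is each barrier, and do the two products differ in energy?

A word on the yardsticks: the bond orders are of Wiberg's kind, in the IAO basis and the charges are IAO charges, at B3LYP-D3(BJ)/def2-SVP. In both transition states the reacting atoms form a ring of five atoms.

Take the chloro-bearing carbon at carbon path. In its transition state, C2-C9 has covered 29% of the way to its product bond order at the transition state of the chloro-bearing carbon at carbon path. Beside it, O5-C1 has covered 19% of the way to its product bond order. Among the atoms, the calculation finds C2 with a charge of -0.05 e and C9 with a charge of -0.18 e. The other pair shows O5 with a charge of -0.31 e and C1 with a charge of 0.07 e.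

Now the chloro-bearing carbon at oxygen path. Here C2-C1 has covered 32% of the way to its product bond order at the transition state of the chloro-bearing carbon at oxygen path, and O5-C9 has covered 20% of the way to its product bond order. One pair of atoms has C2 with a charge of -0.07 e and C1 with a charge of 0.02 e. The other pair has O5 with a charge of -0.28 e and C9 with a charge of -0.14 e.

Where on the way from reactants to product do these saddle points lie? By the computed bond orders, the transition state is early in both paths.

Now the energies need a convention: the level is ωB97M-V/def2-TZVP//B3LYP-D3(BJ)/def2-SVP in the gas phase and the energies are given in electronic energy, unless something else is named; a barrier is counted from the separated molecules. Both paths start from the same two molecules, so they share one zero. As for the barriers, going from the chloro-bearing carbon at oxygen path to the chloro-bearing carbon at carbon path lowers the barrier in electronic energy above the separated molecules at ωB97M-V/def2-TZVP//B3LYP-D3(BJ)/def2-SVP in the gas phase by 2.4 kcal/mol, from 15.6 kcal/mol to 13.2 kcal/mol. On the verdict, the chloro-bearing carbon at carbon path is favoured over the chloro-bearing carbon at oxygen path, of the paths computed.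

What sets the two saddle points apart? Look at the charged end of the chain: the charge on O5 at the transition state of the chloro-bearing carbon at carbon path, -0.31 e, is more negative than that at the transition state of the chloro-bearing carbon at oxygen path, -0.28 e.

Do the products tell the orientations apart? In the calculation, the reaction energy in electronic energy between the separate, relaxed molecules of the two sides at ωB97M-V/def2-TZVP//B3LYP-D3(BJ)/def2-SVP in the gas phase on the chloro-bearing carbon at oxygen path, -55.5 kcal/mol, and that on the chloro-bearing carbon at carbon path, -55.8 kcal/mol, are about the same.

One more check remains: how do the barriers stand at the level of the geometries themselves? There, the barrier in electronic energy above the separated molecules at B3LYP-D3(BJ)/def2-SVP in the gas phase on the chloro-bearing carbon at oxygen path, 9.8 kcal/mol, is higher than that on the chloro-bearing carbon at carbon path, 8.0 kcal/mol.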